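The reaction as drawn is `C[CH2:5][OH:9].C/[N:1]=[CH:2]/c1ccccc1Cl>>C[CH:5]=[O:9].C[NH:1][CH2:2]c1ccccc1Cl`. In the alcohol, C5 bears a methyl group, the oxygen O9 and the hydrogen H5, and O9 carries H9. In the imine, N1 bears a methyl group and is joined by a double bond to C2, and C2 bears a hydrogen and a benzene ring with chlorine on the ring carbon next to the point of attachment. Two bonds form, H5-C2 and H9-N1, and two break, H5-C5 and O9-H9. C5-O9 rises to a double bond and C2-N1 drops to a single bond.

The step drawn here, read from left to right, is an uncatalysed transfer of two hydrogens from an alcohol to an imine.

How high is the barrier of this step? From which point is it counted, and how far does the number move with the method of calculation and with the surrounding medium?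

Here the level is ωB97M-V/def2-TZVP//B3LYP-D3(BJ)/def2-SVP in the gas phase, energies are told in electronic energy and a barrier is measured from the separated molecules, save where something else is named. The calculation assigns the step a barrier that comes to 27.8 kcal/mol in electronic energy above the separated molecules at ωB97M-V/def2-TZVP//B3LYP-D3(BJ)/def2-SVP in the gas phase.

The two partners also form a complex at the reactant end of the path, and that minimum is a starting point of its own. Measured from there, the same saddle point carries a barrier that comes to 35.6 kcal/mol in electronic energy above the complex of the two partners at ωB97M-V/def2-TZVP//B3LYP-D3(BJ)/def2-SVP in the gas phase. How far apart do the two starting points lie with the method that optimised the geometries? Counted from the complex of the two partners the barrier in electronic energy at B3LYP-D3(BJ)/def2-SVP in the gas phase is 11.3 kcal/mol higher than counted from the separated molecules. One caution: in a basis of this size each partner borrows the other's basis functions once the two are close, which lowers the complex and the transition state by a few kcal/mol against the separated molecules (basis-set superposition).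

What becomes of the barrier when the geometries stay and the method and basis set change? With the saddle point and the minima on both sides kept as optimised at B3LYP-D3(BJ)/def2-SVP, the barrier in electronic energy above the separated molecules in the gas phase comes to 17.5 kcal/mol at B3LYP-D3(BJ)/def2-SVP, 22.9 kcal/mol at B3LYP-D3(BJ)/def2-TZVP, 16.3 kcal/mol at PBE0-D3(BJ)/def2-SVP, 20.8 kcal/mol at PBE0-D3(BJ)/def2-TZVP and 27.8 kcal/mol at ωB97M-V/def2-TZVP. Against the level of the optimisation, in electronic energy in the gas phase, the change from B3LYP-D3(BJ)/def2-SVP to B3LYP-D3(BJ)/def2-TZVP//B3LYP-D3(BJ)/def2-SVP raises the barrier, counted from the separated molecules, by 5.4 kcal/mol. The next comparison keeps that reference: in electronic energy in the gas phase, the change from B3LYP-D3(BJ)/def2-SVP to PBE0-D3(BJ)/def2-SVP//B3LYP-D3(BJ)/def2-SVP lowers the barrier, counted from the separated molecules, by 1.2 kcal/mol. A third comparison has the same reference: in electronic energy in the gas phase, the change from B3LYP-D3(BJ)/def2-SVP to PBE0-D3(BJ)/def2-TZVP//B3LYP-D3(BJ)/def2-SVP raises the barrier, counted from the separated molecules, by 3.3 kcal/mol.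

The medium comes last, with two continuum models for each of two solvents. At B3LYP-D3(BJ)/def2-SVP, in electronic energy, a conductor-like polarizable continuum model of acetonitrile in place of the gas phase raises the barrier, counted from the separated molecules, by 1.1 kcal/mol. The second model of that solvent stands beside it: at B3LYP-D3(BJ)/def2-SVP, in electronic energy, the SMD (solvation model based on density) continuum model of acetonitrile in place of the gas phase raises the barrier, counted from the separated molecules, by 1.1 kcal/mol. The other solvent comes next: at B3LYP-D3(BJ)/def2-SVP, in electronic energy, a conductor-like polarizable continuum model of toluene in place of the gas phase moves the barrier, counted from the separated molecules, by 0.7 kcal/mol: the two values count as about the same. Its second model completes the comparison: at B3LYP-D3(BJ)/def2-SVP, in electronic energy, the SMD (solvation model based on density) continuum model of toluene in place of the gas phase moves the barrier, counted from the separated molecules, by 0.8 kcal/mol: the two values count as about the same.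

Where does the step lead? The path has a reaction energy that comes to -1.8 kcal/mol in electronic energy between the minima at the two ends of the path at B3LYP-D3(BJ)/def2-SVP in the gas phase. It also has a reaction energy that comes to -2.7 kcal/mol in electronic energy between the minima at the two ends of the path at ωB97M-V/def2-TZVP//B3LYP-D3(BJ)/def2-SVP in the gas phase.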